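A square. The forecaster thought of a four-centre swap as soon as it saw the two molecules, and it pictured a single cyclic passage with no helper. I follow that thought before I look at anything computed.

I fix the names. Partner A is `C=[CH:6][O:2]N`, which bears O2 and C6, and partner B is `C[NH:8][CH:5]=O`, which bears C5 and N8. The drawn structures tell me what must happen. N8-C6 forms. C5-O2 forms. C6-O2 breaks. N8-C5 breaks. The reacting atoms make a ring of four atoms at the transition state.

Now the reasoning toward a barrier. The forecaster reasoned that forcing four atoms into a tight square would be costly while bonding is only partly handed over. It thought the carbonyl carbon could take up the oxygen from the side, and it thought this would help somewhat. The forecaster mistakenly judged the amide nitrogen a reasonable nucleophile toward the vinyl carbon, though a neutral amide nitrogen is a poor one, with its lone pair delocalised into the carbonyl group. It expected the displacement of oxygen from a vinylic carbon to be hard. It reasoned that the nitrogen would give up its sharing with the carbonyl group as it turned toward the vinyl carbon. The amino group on the oxygen was thought to loosen the bond to the vinyl carbon, but the forecaster assumed that this would leave the cost high. The barrier should therefore sit at the top of what neutral exchanges of this sort cost.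

Then the geometry. The forecaster pictured the two carbon-oxygen contacts as balanced, with the new one expected somewhat long and the old one expected already stretched. It reasoned that the swap would be close to thermoneutral, so the saddle point should lie in the middle of the path.

I commit to that and turn to the calculation. I start with the oxygen, which sits between two carbons. The optimised saddle point has a C5-O2 distance of 1.85 Å at the transition state. On this contact, the forecast of 1.85 Å for C5-O2 was exactly right, which counts as a hit. The old bond starts from a C6-O2 distance of 1.36 Å at the reactant end of the path. At the top of the path I find a C6-O2 distance of 1.75 Å at the transition state. The forecast of 1.75 Å for C6-O2 was exactly right, which counts as a hit.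

Next question: how far has each bond come? A convention is needed: the charges are IAO charges and the bond orders are of Wiberg's kind, in the IAO basis, at B3LYP-D3(BJ)/def2-SVP. On the vinyl side, N8-C6 has covered 52% of the way to its product bond order at the transition state, and C6-O2 has covered 52% of the way to its product bond order. On the formyl side, C5-O2 has covered 34% of the way to its product bond order, and N8-C5 has covered 34% of the way to its product bond order. Over the whole ring, the four forming and breaking bonds have made 43% of their change in bond order on average. Where does that place the saddle point? The blind forecast that the transition state would be central holds: the saddle point is central.

Now the energies, and their convention: the level is ωB97M-V/def2-TZVP//B3LYP-D3(BJ)/def2-SVP in the gas phase and the energies are given in electronic energy, unless something else is named; a barrier is counted from the complex of the two partners. The two ends of the path are linked by a reaction energy in electronic energy between the minima at the two ends of the path at ωB97M-V/def2-TZVP//B3LYP-D3(BJ)/def2-SVP in the gas phase that comes to 0.4 kcal/mol. How high is the pass between them? The computed climb is a 71.4 kcal/mol barrier in electronic energy above the complex of the two partners at ωB97M-V/def2-TZVP//B3LYP-D3(BJ)/def2-SVP in the gas phase. Against that number, the blind forecast of 48.0 kcal/mol for the barrier in electronic energy above the complex of the two partners at ωB97M-V/def2-TZVP//B3LYP-D3(BJ)/def2-SVP in the gas phase was 23.4 kcal/mol too low.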